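Look at the groups: in `CO[C:2]1=[CH:8][CH2:6][CH2:3]1>>CO[C:2]([CH:8]=[CH2:6])=[CH2:3]` a methoxy group sits on C2, one of the two alkene carbons of the ring, and the ring carries no other substituent. The step drawn here, read from left to right, is an electrocyclic ring opening of a cyclobutene. The reactant, `CO[C:2]1=[CH:8][CH2:6][CH2:3]1`, is a methoxycyclobutene, and its ring holds four carbons, which run C2, C8, C6, C3 and back to C2. The ring double bond joins C2 to C8. C2 bears the oxygen of the methoxy group and no hydrogen, while C8 bears one hydrogen. C6 and C3 are the two methylene carbons of the ring, each with two hydrogens, and they are bonded to each other. C3 is attached to C2 and C6 is attached to C8. So the methoxy group stands on the ring carbon next to C3, which is one end of the bond that opens. The other end, C6, has C8 as its neighbour, and C8 carries hydrogen alone.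

Reactant and product hold the same atoms, and each carbon holds the same number of hydrogens on both sides. C6-C3 breaks, and the ring is lost with it. C6-C8 rises to a double bond. C2-C3 rises to a double bond. C8-C2 drops to a single bond. The methoxy group stays as drawn, with both of its carbon-oxygen bonds the same on each side. The product, `[CH2:6]=[CH:8][C:2](=[CH2:3])OC`, is an open-chain diene: C3 is now a methylene end on C2, C6 is a methylene end on C8, and the methoxy group stands on C2, an inner carbon of the diene. Barriers from the reactant at its lowest located minimum, in electronic energy, in the gas phase, on geometries optimised at B3LYP-D3(BJ)/def2-SVP. Between M06-2X/def2-TZVP and ωB97M-V/def2-TZVP this step's barrier moves by -0.2 kcal/mol: from 40.9 kcal/mol to 40.7 kcal/mol. Its class, 208 steps computed alike, has a median of +0.3 kcal/mol for that change, with eight of ten from 0.0 kcal/mol to +0.9 kcal/mol: this step lies under the lower end of that span. A small median move, +0.3 kcal/mol: on a next step of this class computed alike allow for 0.6 kcal/mol around the barrier at M06-2X/def2-TZVP with the median added: so near the sum came to the barrier at ωB97M-V/def2-TZVP in eight of ten or more of these steps. For this step the sum is 41.2 kcal/mol and the barrier at ωB97M-V/def2-TZVP 40.7 kcal/mol: 0.5 kcal/mol apart, within the allowance.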